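The drawing `Br[C:7]([CH:8]=[CH2:2])=[CH2:4].C[C:1](C1CC1)=[S:5]>>C[C@:1]1(C2CC2)[CH2:2][CH:8]=[C:7](Br)[CH2:4][S:5]1` places a bromine atom on C7, an inner carbon of the diene, and a methyl group and a cyclopropyl group on C1, the thiocarbonyl carbon. The step drawn here, read from left to right, is a hetero-Diels-Alder reaction of a diene with a thiocarbonyl compound. The diene `[CH2:2]=[CH:8][C:7](=[CH2:4])Br` runs along the chain C4, C7, C8, C2, with methylene carbons at its two ends, C4 and C2, and one hydrogen on the second inner carbon, C8. The thiocarbonyl compound `C[C:1](=[S:5])C1CC1` has its double bond between C1 and S5, and S5 bears no further group. Two bonds form in the same step: C2-C1 joins one end of the diene to the thiocarbonyl carbon, and C4-S5 joins the other end to the sulfur. C1-S5 drops to a single bond, as do C2-C8 and C7-C4, while C8-C7 rises to a double bond. New in the product `C[C@:1]1(C2CC2)[CH2:2][CH:8]=[C:7](Br)[CH2:4][S:5]1` is a six-membered ring of five carbons and one sulfur: S5 now bears C1 and C4, C2 is a ring methylene bonded to C1, and C1 is a stereocentre as drawn. Electronic energies in the gas phase, barriers from the separated molecules; both levels on geometries from B3LYP-D3(BJ)/def2-SVP. 8.7 kcal/mol at B3LYP-D3(BJ)/def2-SVP, 15.3 kcal/mol at ωB97M-V/def2-TZVP: this step's barrier moves by +6.6 kcal/mol between the two. The class's own record, 148 steps computed alike: a median move of +6.1 kcal/mol, eight of ten from +3.9 kcal/mol to +7.2 kcal/mol: this step lies inside that span. The barrier at ωB97M-V/def2-TZVP of a next step computed alike is estimated by its barrier at B3LYP-D3(BJ)/def2-SVP with the class's median added, give or take 2.2 kcal/mol: in eight of ten cases or more a counted step stayed within the allowance. Left as they are, this step's two barriers are 6.6 kcal/mol apart; the median puts the sum at 14.8 kcal/mol, a distance of 0.5 kcal/mol: within the allowance. None of the 148 steps counted is this step.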